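In `CC(C)C[C:1]#[CH:8].C[S:7][OH:5]>>CC(C)C[C:1](=[CH2:8])[S@@:7](C)=[O:5]`, the terminal alkyne carbon C8 bears a single hydrogen, and its neighbour C1 bears an isobutyl group. In the other molecule, S7 carries a methyl group and O5, and O5 carries H5. Reading across the arrow, two bonds form, C8-H5 and C1-S7, and one breaks, O5-H5. The triple bond C8-C1 is drawn double in the product, where C1 holds the sulfur and the isobutyl group, and C8 holds two hydrogens. Sulfur and oxygen stay bonded, and the product draws that link as double. The step drawn here, read from left to right, is a syn addition of a sulfenic acid to an alkyne over five centres, giving the vinyl sulfoxide.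

The saddle point and the minima on both sides were optimised at B3LYP-D3(BJ)/def2-SVP, and each other level discussed here is a single point on those geometries. Two questions are open. How high is the barrier at each level, and how far does each single-point value stand from the value at the geometry's own level? The level is B3LYP-D3(BJ)/def2-SVP in the gas phase, the energies are given in electronic energy and a barrier is counted from the separated molecules, unless something else is named.

At the geometry's own level, the step has a 7.5 kcal/mol barrier at B3LYP-D3(BJ)/def2-SVP in the gas phase, in electronic energy, above the separated molecules. With the basis set exchanged, a single point on those geometries gives a 7.5 kcal/mol barrier at B3LYP-D3(BJ)/6-31G(d)//B3LYP-D3(BJ)/def2-SVP in the gas phase, in electronic energy, above the separated molecules. A second functional enters with a 13.1 kcal/mol barrier at M06-2X/6-31G(d)//B3LYP-D3(BJ)/def2-SVP in the gas phase, in electronic energy, above the separated molecules. The third functional, on its own basis set, comes out with a 16.0 kcal/mol barrier at ωB97X-D/6-311+G(d,p)//B3LYP-D3(BJ)/def2-SVP in the gas phase, in electronic energy, above the separated molecules.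

What separates the two sides of the step? In the same order of levels, the calculation opens with a -26.3 kcal/mol reaction energy at B3LYP-D3(BJ)/def2-SVP in the gas phase, in electronic energy, between the separate, relaxed molecules of the two sides. The exchanged basis set gives a -31.0 kcal/mol reaction energy at B3LYP-D3(BJ)/6-31G(d)//B3LYP-D3(BJ)/def2-SVP in the gas phase, in electronic energy, between the separate, relaxed molecules of the two sides. The second functional gives a -25.5 kcal/mol reaction energy at M06-2X/6-31G(d)//B3LYP-D3(BJ)/def2-SVP in the gas phase, in electronic energy, between the separate, relaxed molecules of the two sides. The third gives a -23.4 kcal/mol reaction energy at ωB97X-D/6-311+G(d,p)//B3LYP-D3(BJ)/def2-SVP in the gas phase, in electronic energy, between the separate, relaxed molecules of the two sides.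

Each single-point barrier can now be set against the geometry's own level. For the exchanged basis set, going from B3LYP-D3(BJ)/def2-SVP to B3LYP-D3(BJ)/6-31G(d)//B3LYP-D3(BJ)/def2-SVP, in electronic energy in the gas phase, moves the barrier, counted from the separated molecules, by 0.0 kcal/mol: the two values count as about the same. For the second functional, going from B3LYP-D3(BJ)/def2-SVP to M06-2X/6-31G(d)//B3LYP-D3(BJ)/def2-SVP, in electronic energy in the gas phase, raises the barrier, counted from the separated molecules, by 5.6 kcal/mol. For the third, going from B3LYP-D3(BJ)/def2-SVP to ωB97X-D/6-311+G(d,p)//B3LYP-D3(BJ)/def2-SVP, in electronic energy in the gas phase, raises the barrier, counted from the separated molecules, by 8.5 kcal/mol.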